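`C=C[C:9](C)=[C:8]=O.C1[CH:5]=[CH:3]1>>C=C[C@:9]1(C)[C:8](=O)[C@H:5]2C[C@@H:3]12` As drawn, a ketene that bears a methyl and a vinyl group on its substituted carbon meets the ring double bond of cyclopropene, and a cyclobutanone fused to the three-membered ring results. Two bonds form, C9-C3 and C8-C5. Which has come further at the transition state: the bond from the carbonyl carbon of the ketene to one alkene carbon of cyclopropene, or the bond from the substituted ketene carbon to the other alkene carbon? The ketene is `C=C[C:9](C)=[C:8]=O`, cyclopropene is `C1[CH:5]=[CH:3]1`, and the bicyclic ketone is `C=C[C@:9]1(C)[C:8](=O)[C@H:5]2C[C@@H:3]12`. For these two molecules, the reactant end of the path is one complex in which the two partners lie side by side.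

Bond by bond, the Wiberg order (IAO basis, at B3LYP-D3(BJ)/def2-SVP) at the reactant end of the path, then at the transition state, then at the product end: C9-C3 0.00, 0.09, 0.96; C8-C5 0.00, 0.41, 1.00; C9-C8 1.61, 1.44, 0.87; C5-C3 1.95, 1.49, 0.91. C8 is the central carbon of the ketene, held between the oxygen and C9, and C5 is one end of the cyclopropene double bond; at the transition state C8-C5, which forms, has gone through 41% of its change in bond order, the most among the bonds that form or break, and C9-C3, which forms, through 9%, the least. The synchronicity at the transition state is 0.36: it is counted only over the bonds that form or break (C9-C3 and C8-C5), not over those that only change their order, and 1 would mean that all of them have gone through the same share of their change in bond order. C8-C5 makes up 99% of the stretching of the two forming bonds in the transition state's imaginary mode (423i cm-1): the largest share.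

The IAO charges on the labelled atoms, at B3LYP-D3(BJ)/def2-SVP, in e, again at the reactant end of the path, the transition state and the product end: C9 -0.18, -0.13, -0.02; C8 0.44, 0.32, 0.38; C5 -0.14, -0.12, -0.19; C3 -0.14, -0.05, -0.12. In the product C8 is the carbonyl carbon of the four-membered ring, next to the quaternary carbon that holds the methyl and vinyl groups; among the labelled atoms C8 has become more negative by 0.12 e on the way to the transition state, more than any other. Reactant end of the path, transition state, product end: in that order, the sum of the Wiberg orders of the changing bonds that end at one atom: C8 (C8-C5 and C9-C8): 1.61, 1.85, 1.87, the transition state's neither the lowest nor the highest of the three by as much as 0.10. For the closure of the cyclobutanone ring from the ketene and cyclopropene the calculation gives a barrier of 21.4 kcal/mol in electronic energy above the separated molecules at ωB97M-V/def2-TZVP//B3LYP-D3(BJ)/def2-SVP in the gas phase.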